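`[C:8](=[NH:7])=[CH2:1].C[NH:9][CH:4]=O`

I start with what is drawn. One partner is `C=C=N`, labelled `[C:8](=[NH:7])=[CH2:1]`: a methylene end C1, a middle carbon C8, and N7 with its hydrogen. The other partner is a formyl carbon C4 bonded to N9. In the methyl member it is `C[NH:9][CH:4]=O`. In the hydrogen member it is `[NH2:9][CH:4]=O`. The one change is the group on N9.

Where does that group sit? Directly on a reacting atom. N9-C8 forms. N9-C4 breaks. C1-C4 forms. In the product, `[H]/[N:7]=[C:8](/[CH2:1][CH:4]=O)[NH:9]C` for the methyl member, C8 carries N9 and C1 carries the formyl group. The whole step is `[C:8](=[NH:7])=[CH2:1].C[NH:9][CH:4]=O>>[H]/[N:7]=[C:8](/[CH2:1][CH:4]=O)[NH:9]C`.

Now an outside view, made from the structures alone. The forecaster pictured N9 as attached partly to C4 and partly to C8 at the saddle point. The forecaster reasoned that such a nitrogen would carry some positive charge while it attacks C8. A methyl group should push electron density onto N9, and it should steady that charge as the amide bond loosens. The forecaster thought that the methyl group would also weaken the amide bond a little. It expected the methyl group to find nothing on C1 or C8 to collide with. The forecaster concluded that the methyl member would have the lower barrier, and the gap was expected to be a small one.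

I need energies, and a convention comes with them: barriers are counted from the complex of the two partners; unless something else is named they are given in electronic energy, in the gas phase, at ωB97M-V/def2-TZVP//B3LYP-D3(BJ)/def2-SVP. On the question of which member, the blind forecast that the methyl member would have the lower barrier holds: the barrier in electronic energy above the complex of the two partners at ωB97M-V/def2-TZVP//B3LYP-D3(BJ)/def2-SVP in the gas phase for the methyl member, 48.4 kcal/mol, is lower than that for the hydrogen member, 54.3 kcal/mol. Next I take the difference itself: the barrier in electronic energy above the complex of the two partners at ωB97M-V/def2-TZVP//B3LYP-D3(BJ)/def2-SVP in the gas phase of the methyl member lies 5.9 kcal/mol below that of the hydrogen member. The blind forecast of 2.0 kcal/mol for the gap by which the methyl member would lie below the other, both barriers taken in electronic energy above the complex of the two partners at ωB97M-V/def2-TZVP//B3LYP-D3(BJ)/def2-SVP in the gas phase, came out 3.9 kcal/mol too small.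

Now I look at each saddle point. A word on the quantities: the charges are IAO charges and the bond orders are of Wiberg's kind, in the IAO basis, at B3LYP-D3(BJ)/def2-SVP. The varied group stands on N9. I ask about the new bond to N9 against the one that N9 gives up. For one member, at the transition state of the methyl member, N9-C8 is further along than N9-C4. In the other, C8-N9 is further along than N9-C4 at the transition state of the hydrogen member. Then I set the same new bond against the carbon-carbon bond. Here at the transition state of the methyl member, N9-C8 is further along than C1-C4, and at the transition state of the hydrogen member, C1-C4 is less advanced than C8-N9. As to position on the path, the transition state is central in both members.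

What differs on the atoms? On the nitrogen that bears the group, the charge on N9 at the transition state of the hydrogen member, -0.31 e, is more negative than that at the transition state of the methyl member, -0.17 e. By these charges, the forecaster's guess that the methyl group would push electron density onto N9 does not hold. For the rest, the two members are about the same in the mean share of their change in bond order that the three forming and breaking bonds have made, the charge on C4, the charge on C8, the charge on C1 and the synchronicity, all at the transition state.

I finish with where the step ends: the reaction energy in electronic energy between the minima at the two ends of the path at ωB97M-V/def2-TZVP//B3LYP-D3(BJ)/def2-SVP in the gas phase for the methyl member, -16.9 kcal/mol, is lower than that for the hydrogen member, -15.3 kcal/mol.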